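What exactly is "the barrier" of this step, when one saddle point seems to carry several numbers?

Let us begin with the drawing, `O=[C:7]=[C:5](Cl)Cl.CCC(=O)[C:1]#[C:3]CC>>CCC(=O)[C:1]1=[C:3](CC)[C:5](Cl)(Cl)[C:7]1=O`, and look at which groups sit on the reacting atoms. In the left-hand molecule, C7 carries the oxygen atom and is joined by a double bond to C5, and C5 bears two chlorine atoms. In the other molecule, C1 and C3 are the two ends of a triple bond. C1 bears a carbonyl group, with an ethyl group on the far side of that carbonyl carbon, and C3 bears an ethyl group directly.

As drawn, from left to right, this step is a [2+2] cycloaddition of a ketene with an alkyne to a cyclobutenone.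

Two bonds form: C5-C3 and C7-C1. C5-C7 drops to a single bond, and C1-C3, drawn triple on the left, is drawn double on the right. The product holds a four-membered ring.

Now to your question. A barrier is a difference between two energies, so it needs a top and a zero. Here the top is one saddle point throughout. So what is open? How high is the climb to that saddle point? From which point of the path is it counted? And what happens to the number when the same structures are treated at another level?

We need one convention for the energies: here the level is ωB97M-V/def2-TZVP//B3LYP-D3(BJ)/def2-SVP in the gas phase, energies are told in electronic energy and a barrier is measured from the separated molecules, save where something else is named. On that convention, the step has a barrier of 12.6 kcal/mol in electronic energy above the separated molecules at ωB97M-V/def2-TZVP//B3LYP-D3(BJ)/def2-SVP in the gas phase.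

Two partners offer a second zero, because they also form a complex, and that complex is the minimum at the reactant end of the path. Counted from there, the step has a barrier of 17.5 kcal/mol in electronic energy above the complex of the two partners at ωB97M-V/def2-TZVP//B3LYP-D3(BJ)/def2-SVP in the gas phase. How far apart do the two zeros lie at the level of the geometry itself? Counted from the complex of the two partners the barrier in electronic energy at B3LYP-D3(BJ)/def2-SVP in the gas phase is 8.0 kcal/mol higher than counted from the separated molecules. Keep basis-set superposition in mind: with a double-zeta basis, partners that sit close use each other's basis functions, so the complex and the saddle point both come out a few kcal/mol too low relative to the separated molecules.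

So much for the zero. Now keep the structures as they are and change only the level. Level after level on the same structures (the saddle point and the minima on both sides, from B3LYP-D3(BJ)/def2-SVP), the barrier in electronic energy above the separated molecules in the gas phase reads 6.9 kcal/mol at B3LYP-D3(BJ)/def2-SVP, 14.6 kcal/mol at B3LYP/6-31G(d), 9.9 kcal/mol at B3LYP-D3(BJ)/def2-TZVP, 13.0 kcal/mol at M06-2X/def2-TZVP and 12.6 kcal/mol at ωB97M-V/def2-TZVP. Each of these can also be held against the level of the geometry. Take the entries in turn: from B3LYP-D3(BJ)/def2-SVP to B3LYP/6-31G(d)//B3LYP-D3(BJ)/def2-SVP the barrier, counted from the separated molecules, rises by 7.7 kcal/mol; both barriers are in electronic energy in the gas phase. Next, from B3LYP-D3(BJ)/def2-SVP to B3LYP-D3(BJ)/def2-TZVP//B3LYP-D3(BJ)/def2-SVP the barrier, counted from the separated molecules, rises by 3.0 kcal/mol; both barriers are in electronic energy in the gas phase. And then, from B3LYP-D3(BJ)/def2-SVP to M06-2X/def2-TZVP//B3LYP-D3(BJ)/def2-SVP the barrier, counted from the separated molecules, rises by 6.1 kcal/mol; both barriers are in electronic energy in the gas phase.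

Where does the step lead? The path ends at the product, `CCC(=O)C1=C(CC)C(Cl)(Cl)C1=O`. The step has a -54.2 kcal/mol reaction energy in electronic energy between the minima at the two ends of the path at B3LYP-D3(BJ)/def2-SVP in the gas phase. The step has a -54.1 kcal/mol reaction energy in electronic energy between the minima at the two ends of the path at ωB97M-V/def2-TZVP//B3LYP-D3(BJ)/def2-SVP in the gas phase.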